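In `COC(=O)[C:5](/[CH:9]=[N:4]/C1CC1)=[N+:7]=[N-:3]>>COC(=O)[c:5]1[cH:9][n:4](C2CC2)[n:3][n:7]1`, a methyl ester group sits on C5 and a cyclopropyl group on N4.

The step drawn here, read from left to right, is a ring closure of an alpha-diazoimine to a 1,2,3-triazole.

What is the reactant? It is an open chain of five atoms that runs from N4 through C9 and C5 to N7 and N3. N4 is the imine nitrogen, doubly bonded to C9, and C9 bears one hydrogen. A single bond joins C9 to C5. The diazo unit is attached to C5 through N7. N7 carries the formal positive charge, and N3, at the end of the chain, carries the formal negative one.

What is the product? It is a triazole, a five-membered ring of two carbons and three nitrogens, and no atom in it bears a formal charge.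

Which bond is new? N4-N3 forms and joins the two ends of the chain. No bond breaks as drawn.

Which bonds differ in order between the two sides? N4-C9 drops to a single bond. C9-C5 rises to a double bond. C5-N7 drops to a single bond.

What surrounds the new bond? N4 has three neighbours on the product side: C9, N3 and a carbon of the cyclopropyl group. N3 has two: N4 and N7.

All energies are electronic energies in the gas phase; only the level of the energy changes: the geometries are those of B3LYP-D3(BJ)/def2-SVP; reaction energies are differences between the reactant and the product, each at its lowest located minimum.

From B3LYP-D3(BJ)/def2-SVP to ωB97M-V/def2-TZVP this step's reaction energy goes from -14.5 kcal/mol to -19.3 kcal/mol: the reaction energy shifts by -4.8 kcal/mol.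

In this class, with 92 steps counted, the shift has its median at -4.5 kcal/mol; -5.7 kcal/mol to -3.9 kcal/mol holds eight of ten; this step, one of those counted, lies inside that span.

As to a further step of the class, the estimate of the reaction energy at ωB97M-V/def2-TZVP is the value at B3LYP-D3(BJ)/def2-SVP less 4.5 kcal/mol, usually to within 1.2 kcal/mol, as far as that span reaches from the median; the margin is on the shift between the two levels alone, not on how accurate either level is.

Applied to this step, the rule turns -14.5 kcal/mol into -19.0 kcal/mol (less 4.5 kcal/mol); at ωB97M-V/def2-TZVP the calculation gives -19.3 kcal/mol; 0.3 kcal/mol apart, inside the margin.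

How often such an estimate holds was counted on some computed cases of the class; for further cases it may hold less often.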